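`FC(F)(F)[C:9](C(F)(F)F)=[O+:6][O-:3].[OH2:4]`

Two trifluoromethyl groups sit on C9, the carbon of the carbonyl oxide, and the drawing gives that carbon a double bond to O6: `FC(F)(F)[C:9](C(F)(F)F)=[O+:6][O-:3].[OH2:4]>>FC(F)(F)[C:9](C(F)(F)F)([O:6][OH:3])[OH:4]`. As drawn, from left to right, this step is an addition of the O-H bond of a single water or alcohol molecule across a carbonyl oxide, computed in the gas phase. The left side holds two molecules. One is the carbonyl oxide `[O-:3][O+:6]=[C:9](C(F)(F)F)C(F)(F)F`, with the chain C9, O6, O3, in which O6 bears a formal positive charge and the terminal O3 a formal negative charge. The other is water, `[OH2:4]`, with O4 as its oxygen and H4 as the one of its two hydrogens that changes partner. The right side holds a single molecule, `[OH:3][O:6][C:9]([OH:4])(C(F)(F)F)C(F)(F)F`. Two bonds are new on that side. C9-O4 forms and joins the water oxygen to the carbon. O3-H4 forms at the open end of the oxygen chain and makes a hydroperoxy group of O6, O3 and H4. One bond is gone: O4-H4 breaks, and O4 stays on C9 with its other hydrogen as a hydroxy group. C9-O6 drops to a single bond. H4 ends up on an oxygen that stands three bonds from O4 in the product, with C9 and O6 between them. C9 has three neighbours on the left side and four on the right. The formal charges on O6 and O3 are gone from the drawing of the product, which is a neutral molecule. A reaction energy here is the product side's energy less the reactant side's, taken between the separate, relaxed molecules of the two sides; the class is one in which two molecules become one; geometries, harmonic frequencies and energies are all computed at B3LYP-D3(BJ)/def2-SVP in the gas phase; 298.15 K, every species an ideal gas at 1 atm. This step's reaction energy: -60.9 kcal/mol in electronic energy, -46.4 kcal/mol in free energy; the correction is +14.5 kcal/mol. The entropy term alone comes to +11.7 kcal/mol: the product is one molecule where two moved and turned freely, and that motion is now vibration; zero-point energy and thermal enthalpy make up the other +2.8 kcal/mol of the correction. Over all 22,021 computed steps in which two molecules become one, whatever their class, none larger than 28 non-hydrogen atoms, the correction has a median of +18.1 kcal/mol, and four in five lie between +16.1 kcal/mol and +19.7 kcal/mol; so a step of no known class is estimated by its electronic reaction energy plus 18.1 kcal/mol, with 2.0 kcal/mol as the margin. The margin is too narrow for some kinds of joining, though, whose correction is only about 15 kcal/mol. Within the class, over 95 counted steps, the correction has its median at +15.4 kcal/mol; +13.6 kcal/mol to +16.6 kcal/mol holds four of five; this step lies inside that range. With the class known, add 15.4 kcal/mol to a further step's electronic reaction energy to get the one in free energy, with a margin of 1.8 kcal/mol (how far that range reaches from its median); the two margins come from how far the corrections scatter; the error of the level itself is in neither. For this step the count of molecules alone leads to -42.8 kcal/mol, the calculation to -46.4 kcal/mol: a gap of 3.6 kcal/mol, outside the count's margin of 2.0 kcal/mol. With the class known, -60.9 kcal/mol plus 15.4 kcal/mol comes to -45.5 kcal/mol, which leaves 0.9 kcal/mol to the computed -46.4 kcal/mol, inside the class's margin of 1.8 kcal/mol; the nearer estimate is the class's.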